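Here is the step: `[Ni:5](<-[P:6](c1ccccc1)(c1ccccc1)c1ccccc1)([CH2:2][CH2:3]c1c2c(=O)n(n(CCCBr)c(=O)c2ccc1)C)[Cl:4]>>[NiH:5]<-1([Cl:4])(<-[P:6](c2ccccc2)(c2ccccc2)c2ccccc2)<-[CH:3](=[CH2:2]1)c1c2c(c(=O)n(CCCBr)n(C)c2=O)ccc1`. Start at the bromine end of the drawing, where a bromopropyl chain runs to a nitrogen in a six-membered ring holding two adjacent nitrogens and two carbonyl groups. The other nitrogen of that ring carries a methyl group, and both of these side groups stay the same across the step. The ring is fused to a benzene ring, and that benzene ring carries C3, which holds H3 and is bonded to C2, the methylene attached to Ni5. The ligands on Ni5 at the start include triphenylphosphine and chloride. At the start H3 and C3 are held by Ni5 in an agostic contact, which the drawing leaves out. By the drawing, Ni5-H3 forms while C3-H3 breaks; C3 joins Ni5 as part of the bound alkene. In kind, the step is a beta-hydride elimination at nickel. An arrow in the drawing marks a ligand atom that lends electrons to the metal, and neighbouring carbons with arrows are held side-on as one unit. Both geometries and energies were taken from the neural network potential OrbMol v2. The complex was taken as a singlet throughout. On Ni5, C2 lies opposite P6 at the start and the former H3 opposite Cl4 at the end; rearranged forms were not computed.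

The forecaster was given the drawing, the kind of step, the method and a note on the starting form, but no number. The forecaster took the open site on the metal as already in place and C3-H3 as already stretched and partly donating, so no ligand had to leave, no chain had to rotate, and only the last transfer of H3 onto Ni5 counted. The forecaster judged this electron-poor, compact nickel centre, with a weak-field chloride and a single phosphine, to be the sort that usually passes from agostic alkyl to hydride-olefin over a small barrier. It reasoned that the benzylic C3 and the fused aromatic ring, conjugated with the forming double bond, weakened C3-H3 and pulled the barrier down, while the electron-poor diketo ring made H3 less hydridic and the large aryl group on C3 crowded the phosphine side, which pushed it up a little. The forecaster read C2 and P6 as a strong-donor pair that loosened the alkyl bond and eased the slip to a side-on alkene, and counted the place of the new hydride as favourable. It expected an agostic start that was especially stable in the gas phase to add a little more. The saddle was placed fairly late, with H3 almost fully on the metal, given how short that contact already was at the start.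

Now for what the calculation found. How far does H3 travel onto the metal? Ni5-H3 is 1.60 Å in the first minimum, 1.44 Å at the saddle and 1.42 Å in the second minimum. For Ni5-H3 in the transition structure the guess stood at 1.47 Å, 0.03 Å too long. How does the agostic contact look in numbers? In the first minimum C3-H3 is 1.23 Å, and Ni5-C3 is 2.09 Å in the first minimum. What about the other bonds around the metal? Ni5-C2 is 1.88 Å in the first minimum and 2.00 Å at the saddle point. Ni5-P6 is 2.26 Å in the first minimum, 2.18 Å in the transition structure and 2.14 Å in the second minimum. Ni5-Cl4 is 2.21 Å in the transition structure, against 2.16 Å in the first minimum and 2.24 Å in the second minimum. And what happens along the carbon backbone of the alkene? At the saddle point C2-C3 is 1.40 Å; it is 1.47 Å in the first minimum and 1.36 Å in the second minimum.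

Time for the energies. OrbMol v2 approximates ωB97M-V/def2-TZVPD, and a small network trained at this level on like steps corrected its electronic energies. No length is given for C3-H3 at the transition state, where the method is less certain. Values are gas-phase electronic energy, measured from the first minimum, unless said otherwise. The calculation places a saddle point 2.6 kcal/mol above the start in electronic energy. The path began from one initial conformer. For the barrier in electronic energy the forecast came to 6.0 kcal/mol, 3.4 kcal/mol too high. The end lies at 0.5 kcal/mol in electronic energy against the start, which counts as level. The same path carries a free energy barrier of 2.3 kcal/mol at 298 K and one atmosphere (low modes after Grimme). Thermal terms stem from the potential without the correction. In free energy at 298 K, the end minus the start is 0.8 kcal/mol.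

Margin notes now. One barrier of the step, forward or back, lies near the error of the method. Zero-point energy is left out of the electronic energies, and a hydrogen moves in this step. The other steps of the cycle were not computed.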